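The forecaster pictured a single event on seeing `[H]/N=C1\O[C@H:1]([CH3:7])[C@@H:2]1[NH2:9]`: the four-membered ring would open while two hydrogens leave as a pair. What can be read off the drawing without any guess? C1 and C2 are neighbours in the ring. C1 carries the methyl carbon C7 with H7. C2 carries the amino nitrogen N9 with H9. The products are `[H]/N=C(O[CH:1]=[CH2:7])/[CH:2]=[N:9]\[H]` and `[H][H]`. C7-H7 breaks, N9-H9 breaks, C1-C2 breaks, and H7-H9 forms. In the drawn product C7-C1 rises to a double bond and C2-N9 rises to a double bond. The chain from H7 through C7, C1, C2 and N9 to H9 closes a ring of six reacting atoms.

How costly should that be? The forecaster reasoned that expelling dihydrogen in one stroke would be intrinsically expensive, since both hydrogens must leave bonds to first-row atoms and meet at close range. It reasoned that opening the small ring would trim that cost. The forecaster thought that the conjugation of the new double bonds in the product would help too. Against this, the forecaster held that the methyl hydrogen would be unactivated. Where along the path should the saddle point lie? The forecaster expected the product side to lie above the reactant. It reasoned that the bond between the two hydrogens would have to be substantially developed before the ring bond could let go. The transition state should therefore be late, the forecaster concluded. The two hydrogens were expected to stand close to their distance in the free molecule, and the bond from nitrogen to hydrogen was expected to be clearly stretched.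

What has to be known to test the geometry? The starting lengths come to hand as N9-H9 measuring 1.02 Å at the reactant end of the path and C7-H7 measuring 1.10 Å. At the saddle point the calculation gives lengths of 0.92 Å for H7-H9 and 1.59 Å for C7-H7 and 2.17 Å for C1-C2 and 1.43 Å for N9-H9 at the transition state. For reference, the free product has H7-H9 measuring 0.76 Å at the product end of the path.

How far has each bond changed? A convention is needed for that: the bond orders are of Wiberg's kind, in the IAO basis and the charges are IAO charges, at B3LYP-D3(BJ)/def2-SVP. With it, H7-H9 has covered 54% of the way to its product bond order at the transition state, and N9-H9 has covered 63% of the way to its product bond order. For the set as a whole, on average the four forming and breaking bonds stand at 62% of their change in bond order. Is there any sign of separate events? By the calculation, the path has a single stage, and it finds a synchronicity of 0.96 at the transition state. Which atoms move in the mode that crosses the saddle? The calculation finds a single imaginary frequency of 1123i cm-1; in it, C7-H7 makes up 37% of the stretching of the four forming and breaking bonds in the imaginary mode, and N9-H9 makes up 35% of the stretching of the four forming and breaking bonds in the imaginary mode.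

How high is the climb? One more convention: unless something else is named, an energy here is an electronic energy at ωB97M-V/def2-TZVP on geometries from B3LYP-D3(BJ)/def2-SVP in the gas phase, and a barrier is counted from the minimum at the reactant end of the path. The calculation gives a barrier of 85.7 kcal/mol in electronic energy above the minimum at the reactant end of the path at ωB97M-V/def2-TZVP//B3LYP-D3(BJ)/def2-SVP in the gas phase. For the far end of the path it gives a reaction energy of 41.5 kcal/mol in electronic energy between the minima at the two ends of the path at ωB97M-V/def2-TZVP//B3LYP-D3(BJ)/def2-SVP in the gas phase.

Now the guesses, one at a time. On the energy: the blind forecast of 62.0 kcal/mol for the barrier in electronic energy above the minimum at the reactant end of the path at ωB97M-V/def2-TZVP//B3LYP-D3(BJ)/def2-SVP in the gas phase came out 23.7 kcal/mol too low. On the place of the saddle point: the blind forecast that the transition state would be late holds: the saddle point is late. On the new bond: the blind forecast of 1.02 Å for H7-H9 at the transition state came out 0.10 Å too long, which counts as a hit. On the bond at nitrogen: the forecast of 1.38 Å for N9-H9 came out 0.05 Å too short, which counts as a hit.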